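Look at the bonds that have to be made and broken in `C=[CH:1][N:2](O)C[CH:7]=[O:9]>>C=[CH:1][O:9][C@H:7]1C[N:2]1O`. The steps classed with this one are steps that start from one molecule, taken from two public data sets and computed anew; they share one pattern of bonds with it: a carbon-nitrogen bond forms, a carbon-oxygen bond forms, a carbon-nitrogen bond breaks and a carbon-oxygen double bond becomes a single bond. The sorting looks at the changing bonds and at which of them share an atom, at nothing beyond in the molecule; the members hold up to 9 non-hydrogen atoms. You can name the changes in this step straight away: N2-C7 forms, C1-O9 forms, N2-C1 breaks, and C7-O9 drops to a single bond. What is the starting molecule? You have one open chain with no ring in it. N2 carries three groups: a hydroxy group, a vinyl group attached through C1, and a methylene group joined to C7. C7 is the carbon of an aldehyde: it bears one hydrogen, that methylene group and a double bond to O9. C1 bears one hydrogen and a double bond to the terminal methylene carbon. Which atoms react? There are four of them, N2, C1, O9 and C7, and at the saddle point they form a ring of four atoms. What is new in the product? You now see a three-membered ring of N2, C7 and the methylene carbon. N2 bears the hydroxy group and two ring carbons. The vinyl group stands on O9, and O9 links it to C7, a stereocentre that bears one hydrogen. B3LYP-D3(BJ)/def2-SVP, gas phase, for energies, geometries and harmonic frequencies alike; in this class one molecule passes through the saddle point, and both barriers count from the minimum at the reactant end of the path. Zero-point energy is what a molecule's vibrations keep at absolute zero; a barrier takes in its change from starting point to saddle point. The electronic barrier of this step, 79.3 kcal/mol, becomes 78.1 kcal/mol with zero-point energy: the correction amounts to -1.2 kcal/mol. 104 steps of the class are counted: their median correction is -1.8 kcal/mol, and four of five run from -3.2 kcal/mol to -0.8 kcal/mol; this step's correction lies inside that range. A margin of 1.4 kcal/mol around the electronic barrier less 1.8 kcal/mol took in at least four in five of these steps: keep it for a further step. Here: 79.3 kcal/mol less 1.8 kcal/mol leaves 77.5 kcal/mol, against 78.1 kcal/mol computed: 0.6 kcal/mol apart, inside the margin.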